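`C/[N:4]=[N+:8](\C)[N-:7]c1c(F)c(F)c(F)c(F)c1F.Cl[C:6]#[CH:9]>>C[N:4]1[N:8](C)[N:7](c2c(F)c(F)c(F)c(F)c2F)[CH:9]=[C:6]1Cl`

`C/[N:4]=[N+:8](\C)[N-:7]c1cccc(Cl)c1.Cl[C:6]#[CH:9]>>C[N:4]1[N:8](C)[N:7](c2cccc(Cl)c2)[CH:9]=[C:6]1Cl`

Read from left to right, both reactions drawn here are of one class: each is a 1,3-dipolar cycloaddition of an azimine to an alkyne.

The single change between the two structures is the aryl group on N7: the pentafluorophenyl member carries a pentafluorophenyl ring there, the 3-chlorophenyl member a 3-chlorophenyl ring. In the pentafluorophenyl member, fluorine occupies the five ring carbons that are not bonded to N7, two ortho, two meta and one para to the point of attachment. In the 3-chlorophenyl member, one chlorine stands meta to that point and the other four free ring positions bear hydrogen. The rest of both reactions is identical. The azimine is a chain of three nitrogens: N4 bears a methyl group and is double-bonded to N8; N8 bears the second methyl group and a formal positive charge; N7 bears the aryl group and a formal negative charge. The partner is chloroacetylene, whose triple bond C6-C9 carries chlorine on C6 and hydrogen on C9. Two bonds form, N4-C6 and N7-C9, and none is drawn as breaking. N4-N8 drops to a single bond, and C6-C9 is a double bond in the product. The aryl group stands directly on N7, an atom that gains a bond. Each product is a neutral five-membered ring of N4, N8, N7, C9 and C6, with methyl groups on N4 and N8, the aryl group on N7 and chlorine on C6.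

The zero of both barriers is the separated molecules; no structure is optimised anew for either level: the geometries are those of B3LYP-D3(BJ)/def2-SVP; the numbers compared are electronic energies in the gas phase; which barrier is the lower is said only for gaps over 1.0 kcal/mol.

For the pentafluorophenyl member the barrier at B3LYP-D3(BJ)/def2-SVP is 9.4 kcal/mol, for the 3-chlorophenyl member it is 11.5 kcal/mol; the pentafluorophenyl member's is the lower by 2.1 kcal/mol.

At B3LYP-D3(BJ)/def2-TZVP, the pentafluorophenyl member has a barrier of 15.3 kcal/mol and the 3-chlorophenyl member one of 15.4 kcal/mol: 0.1 kcal/mol apart, and so too close to call.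

The change from B3LYP-D3(BJ)/def2-SVP to B3LYP-D3(BJ)/def2-TZVP moves the pentafluorophenyl member's barrier by +5.9 kcal/mol and the 3-chlorophenyl member's by +3.9 kcal/mol; the gap between the two, counted as the 3-chlorophenyl member's barrier less the pentafluorophenyl member's, changes from +2.1 kcal/mol to +0.1 kcal/mol, by 2.0 kcal/mol.

With 532 pairs of 359 reactions of this class counted, the median size of a barrier's move is 5.1 kcal/mol, that of a gap's move 0.6 kcal/mol; 1.4 kcal/mol or less is the move of eight gaps in ten; where the gap is called at B3LYP-D3(BJ)/def2-SVP, in 355 pairs, the order holds at B3LYP-D3(BJ)/def2-TZVP in 311, turns in none and is too close to call in 44; this pair is one of those counted.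

If a further pair of this class is in question, the estimate of the gap at B3LYP-D3(BJ)/def2-TZVP is the gap at B3LYP-D3(BJ)/def2-SVP, to within 1.4 kcal/mol in eight cases of ten; against a gap's 0.6 kcal/mol, a barrier's own median move is 5.1 kcal/mol: twice as much or more; what is counted is what the change of level does to a pair's gap, not the error of either level.

Here the gap moves by 2.0 kcal/mol, which is beyond the allowance of 1.4 kcal/mol; the order of the two is called at B3LYP-D3(BJ)/def2-SVP and too close to call at B3LYP-D3(BJ)/def2-TZVP.

How often such an estimate holds was counted on some computed cases of the class; for further cases it may hold less often.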